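What sits on the reacting atoms before anything happens? The step is `CC(=O)[C:1]([CH:7]=[CH2:6])=[CH2:4].c1coc(C[CH:8]=[O:9])c1>>CC(=O)[C:1]1=[CH:7][CH2:6][O:9][C@@H:8](Cc2ccco2)[CH2:4]1`. On the left, C4 and C6 are the two methylene ends of a four-carbon chain, and C1, bonded to C4, carries an acetyl group. C7 carries a single hydrogen. In the second molecule, C8 is an aldehyde carbon double-bonded to O9, and beside it stands a methylene group bearing a furan ring.

Which bonds have to change? C4-C8 forms and C6-O9 forms, closing a six-membered ring that holds one oxygen. C8-O9 drops to a single bond, C4-C1 and C7-C6 each drop to a single bond, and C1-C7 rises to a double bond. The saddle point at issue is the endo one.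

The step drawn here, read from left to right, is a hetero-Diels-Alder reaction of a diene with a heterodienophile.

What should the height of the barrier be? The forecaster reasoned that the aldehyde had no activating substituent. It thought that the acetyl group lowered the electron density of the diene. The forecaster judged this a poor match and expected a reluctant carbonyl partner. It expected a barrier above that of a comparable all-carbon cycloaddition. The forecaster reasoned that two pi bonds would give way to two sigma bonds. It thought that the strong carbon-oxygen double bond should leave the step less exothermic than an all-carbon one, but it still expected a clear release of energy.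

The first thing to fix is the convention: unless something else is named, an energy here is an electronic energy at ωB97M-V/def2-TZVP on geometries from B3LYP-D3(BJ)/def2-SVP in the gas phase and a barrier is counted from the separated molecules. How high, then, is the saddle point? The calculation finds a barrier of 19.6 kcal/mol in electronic energy above the separated molecules at ωB97M-V/def2-TZVP//B3LYP-D3(BJ)/def2-SVP in the gas phase. The blind forecast of 30.0 kcal/mol for the barrier in electronic energy above the separated molecules at ωB97M-V/def2-TZVP//B3LYP-D3(BJ)/def2-SVP in the gas phase lies 10.4 kcal/mol over the calculated value.

Does that number stay put when the kind of energy changes? Next comes a barrier of 21.8 kcal/mol in electronic energy with zero-point energy above the separated molecules at ωB97M-V/def2-TZVP//B3LYP-D3(BJ)/def2-SVP in the gas phase. The enthalpy of activation is the heat content of the saddle point minus that of the separated molecules, with vibrational and thermal energy included at constant pressure. For this step the answer is a barrier of 20.7 kcal/mol in enthalpy above the separated molecules at ωB97M-V/def2-TZVP//B3LYP-D3(BJ)/def2-SVP in the gas phase. Then comes a barrier of 36.5 kcal/mol in free energy (harmonic, 1 atm) above the separated molecules at ωB97M-V/def2-TZVP//B3LYP-D3(BJ)/def2-SVP in the gas phase. And the low modes? Their other treatment yields a barrier of 36.6 kcal/mol in free energy (low modes after Grimme, 1 atm) above the separated molecules at ωB97M-V/def2-TZVP//B3LYP-D3(BJ)/def2-SVP in the gas phase. The standard state remains to be asked about. One answer is a barrier of 34.6 kcal/mol in free energy (harmonic, 1 M) above the separated molecules at ωB97M-V/def2-TZVP//B3LYP-D3(BJ)/def2-SVP in the gas phase. The other is a barrier of 34.8 kcal/mol in free energy (low modes after Grimme, 1 M) above the separated molecules at ωB97M-V/def2-TZVP//B3LYP-D3(BJ)/def2-SVP in the gas phase.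

And how much hangs on the method, with the geometries left alone? With the saddle point and the minima on both sides kept as optimised at B3LYP-D3(BJ)/def2-SVP, the barrier in electronic energy above the separated molecules in the gas phase comes to 13.5 kcal/mol at B3LYP-D3(BJ)/def2-SVP, 17.7 kcal/mol at B3LYP-D3(BJ)/def2-TZVP, 18.3 kcal/mol at ωB97X-D/6-311+G(d,p), 20.2 kcal/mol at ωB97X-D/def2-TZVP and 19.6 kcal/mol at ωB97M-V/def2-TZVP. How large is each departure from the geometries' own level? Set against B3LYP-D3(BJ)/def2-SVP, B3LYP-D3(BJ)/def2-TZVP//B3LYP-D3(BJ)/def2-SVP raises the barrier, counted from the separated molecules, by 4.2 kcal/mol; both barriers are in electronic energy in the gas phase. Likewise, set against B3LYP-D3(BJ)/def2-SVP, ωB97X-D/6-311+G(d,p)//B3LYP-D3(BJ)/def2-SVP raises the barrier, counted from the separated molecules, by 4.8 kcal/mol; both barriers are in electronic energy in the gas phase. And set against B3LYP-D3(BJ)/def2-SVP, ωB97X-D/def2-TZVP//B3LYP-D3(BJ)/def2-SVP raises the barrier, counted from the separated molecules, by 6.7 kcal/mol; both barriers are in electronic energy in the gas phase.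

Where does the step lead? The path has a reaction energy of -23.8 kcal/mol in electronic energy between the minima at the two ends of the path at B3LYP-D3(BJ)/def2-SVP in the gas phase. It also has a reaction energy of -25.0 kcal/mol in electronic energy between the minima at the two ends of the path at ωB97M-V/def2-TZVP//B3LYP-D3(BJ)/def2-SVP in the gas phase. The step carries a reaction energy of -33.3 kcal/mol in electronic energy between the separate, relaxed molecules of the two sides at ωB97M-V/def2-TZVP//B3LYP-D3(BJ)/def2-SVP in the gas phase. For the overall step, the blind forecast of -17.0 kcal/mol for the reaction energy in electronic energy between the separate, relaxed molecules of the two sides at ωB97M-V/def2-TZVP//B3LYP-D3(BJ)/def2-SVP in the gas phase lies 16.3 kcal/mol over the calculated value.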